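What changes in `NC(N)[C:3]12[O:2]C[CH:7]1[O:5]2>>NC(N)[C:3](=[O:5])[CH:7]1C[O:2]1`, and how high is the barrier of this step?

The bonds to be made and broken come straight from the labels: C7-O2 forms, C7-O5 breaks, C3-O2 breaks, and C3-O5 rises to a double bond. A class means here the same pattern of bonds that form, break or change their order, between the same elements; its members are steps of two public data sets, computed anew.

Now take the reactant, `NC(N)[C:3]12[O:2]C[CH:7]1[O:5]2`, atom by atom. It has no double bond anywhere. It is bicyclic, with two rings that have the atoms C3 and C7 in common, and these two atoms are bonded to each other. The three-membered ring is made of C3, C7 and O5, an epoxide. The four-membered ring runs from C3 through O2 and a methylene carbon to C7, an oxetane. O5 belongs to the three-membered ring alone and O2 to the four-membered ring alone.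

C3 has four neighbours: O2, O5, C7 and a side-chain carbon, so it bears no hydrogen. That side-chain carbon carries two amino groups and one hydrogen, and none of its bonds is among those that change. C7 has C3, O5, the methylene carbon and one hydrogen as its neighbours. O2 has two neighbours, C3 and the methylene carbon, and O5 has two, C3 and C7. Neither structure carries a formal charge, no bond to hydrogen changes, and the two structures are isomers: no atom enters or departs.

The product, `NC(N)[C:3](=[O:5])[CH:7]1C[O:2]1`, has a new three-membered ring of C7, O2 and the methylene carbon, and C3 is now a ketone carbon with O5 as its carbonyl oxygen, standing between that ring and the carbon with the two amino groups.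

The geometries come from B3LYP-D3(BJ)/def2-SVP; the barriers, electronic energies in the gas phase, count from the minimum at the reactant end of the path. This step's barrier reads 44.7 kcal/mol at B3LYP/def2-SVP and 44.2 kcal/mol at B3LYP-D3(BJ)/def2-SVP, a move by -0.5 kcal/mol. Its class, 112 steps computed alike, has a median of -0.7 kcal/mol for that change, with eight of ten from -1.5 kcal/mol to -0.1 kcal/mol: this step lies inside that span. For a next step of this class computed alike: add the class's median to the barrier at B3LYP/def2-SVP and allow for 0.8 kcal/mol: in eight of ten or more of these steps the sum lay that near the barrier at B3LYP-D3(BJ)/def2-SVP. For this step the sum is 44.0 kcal/mol and the barrier at B3LYP-D3(BJ)/def2-SVP 44.2 kcal/mol: 0.2 kcal/mol apart, within the allowance; taken as it is, the barrier at B3LYP/def2-SVP misses that at B3LYP-D3(BJ)/def2-SVP by 0.5 kcal/mol; this step is itself among the 112 steps counted.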